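How high is the barrier of this step, and how far does the number differ from one level of theory to another?

Let us begin with the drawing, `COC[S@@:5](=O)[O:8][CH2:6][C:1]#[CH:4]>>COC[S@:5](=O)([CH:4]=[C:1]=[CH2:6])=[O:8]`. On the left, S5 carries a methoxymethyl group and a doubly bonded oxygen, and its third neighbour is O8. O8 sits on the methylene carbon C6, C6 sits on the alkyne carbon C1, and the partner of C1 is the terminal carbon C4, which bears one hydrogen. On the right, S5 still carries the methoxymethyl group, and C4 now stands on the sulfur as the end of an allene that runs through C1 to C6.

As drawn, from left to right, this step is a [2,3] rearrangement of a propargyl sulfinate to an allenyl sulfone.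

Reading the two sides against each other, C4-S5 forms and C6-O8 breaks. Alongside these, C1-C6 rises to a double bond, O8-S5 rises to a double bond, and C4-C1 drops to a double bond.

The saddle point and the minima on both sides were optimised at B3LYP-D3(BJ)/def2-SVP, and at that saddle point the reacting atoms form a ring of five atoms. The other two levels are single points on those geometries. Two questions are open now. How high is the barrier, and what is the energy between the two sides?

The level is B3LYP-D3(BJ)/def2-SVP in the gas phase and the energies are given in electronic energy, unless something else is named; a barrier is counted from the reactant at its lowest located minimum. The calculation gives a barrier in electronic energy above the reactant at its lowest located minimum at B3LYP-D3(BJ)/def2-SVP in the gas phase that comes to 34.1 kcal/mol. The two sides are separated by a reaction energy of -1.4 kcal/mol in electronic energy between the separate, relaxed molecules of the two sides at B3LYP-D3(BJ)/def2-SVP in the gas phase.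

What does M06-2X/def2-TZVP make of the same structures? Its single points give a barrier in electronic energy above the reactant at its lowest located minimum at M06-2X/def2-TZVP//B3LYP-D3(BJ)/def2-SVP in the gas phase that comes to 30.9 kcal/mol. For the two sides, they give a reaction energy of -12.0 kcal/mol in electronic energy between the separate, relaxed molecules of the two sides at M06-2X/def2-TZVP//B3LYP-D3(BJ)/def2-SVP in the gas phase. Set against the level of the geometries, the step looks like this: going from B3LYP-D3(BJ)/def2-SVP to M06-2X/def2-TZVP//B3LYP-D3(BJ)/def2-SVP, in electronic energy in the gas phase, lowers the barrier, counted from the reactant at its lowest located minimum, by 3.2 kcal/mol.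

Now the third level, ωB97X-D/6-311+G(d,p). Here the single points give a barrier in electronic energy above the reactant at its lowest located minimum at ωB97X-D/6-311+G(d,p)//B3LYP-D3(BJ)/def2-SVP in the gas phase that comes to 34.1 kcal/mol. The two sides come to a reaction energy of -4.8 kcal/mol in electronic energy between the separate, relaxed molecules of the two sides at ωB97X-D/6-311+G(d,p)//B3LYP-D3(BJ)/def2-SVP in the gas phase. Going from B3LYP-D3(BJ)/def2-SVP to ωB97X-D/6-311+G(d,p)//B3LYP-D3(BJ)/def2-SVP, in electronic energy in the gas phase, moves the barrier, counted from the reactant at its lowest located minimum, by 0.0 kcal/mol, which counts as about the same.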